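The bonds to be made and broken can be read from `CC(=O)Oc1cccc[c:7]1[C:2](=O)[N:1]=[N+:9]=[N-:3]>>CC(=O)Oc1cccc[c:7]1[N:1]=[C:2]=O.[N:9]#[N:3]`. C7-N1 forms, while C7-C2 and N1-N9 break: the ring carbon C7 exchanges its bond to the carbonyl carbon C2 for a bond to the azide nitrogen N1. In the same step C2-N1 rises to a double bond and N9-N3 rises to a triple bond, which leaves dinitrogen as the second product. The ester group stands on the ring carbon next to C7, and none of its bonds changes.

As drawn, from left to right, this step is a Curtius rearrangement.

The saddle point and the minima on both sides were optimised at B3LYP-D3(BJ)/def2-SVP, and every other level here is a single point on those geometries. How high is the barrier of this step at each level? What does the reaction energy come to? And how far does each number lie from the value at the geometry's own level?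

Throughout, energies are given in electronic energy at B3LYP-D3(BJ)/def2-SVP in the gas phase, unless something else is named, and a barrier is counted from the reactant at its lowest located minimum. The starting figure for this saddle point is a 39.1 kcal/mol barrier in electronic energy above the reactant at its lowest located minimum at B3LYP-D3(BJ)/def2-SVP in the gas phase. The first single point gives a 33.5 kcal/mol barrier in electronic energy above the reactant at its lowest located minimum at B3LYP/6-31G(d)//B3LYP-D3(BJ)/def2-SVP in the gas phase. Next comes a 34.1 kcal/mol barrier in electronic energy above the reactant at its lowest located minimum at B3LYP-D3(BJ)/6-31G(d)//B3LYP-D3(BJ)/def2-SVP in the gas phase. The third single point yields a 32.9 kcal/mol barrier in electronic energy above the reactant at its lowest located minimum at B3LYP-D3(BJ)/def2-TZVP//B3LYP-D3(BJ)/def2-SVP in the gas phase. The fourth has a 41.3 kcal/mol barrier in electronic energy above the reactant at its lowest located minimum at ωB97X-D/def2-SVP//B3LYP-D3(BJ)/def2-SVP in the gas phase. The fifth and final one comes to a 34.0 kcal/mol barrier in electronic energy above the reactant at its lowest located minimum at ωB97X-D/6-311+G(d,p)//B3LYP-D3(BJ)/def2-SVP in the gas phase.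

Now the two sides of the step, with `CC(=O)Oc1ccccc1C(=O)N=[N+]=[N-]` on the left and `CC(=O)Oc1ccccc1N=C=O` and `N#N` on the right. The calculation starts from a -46.5 kcal/mol reaction energy in electronic energy between the separate, relaxed molecules of the two sides at B3LYP-D3(BJ)/def2-SVP in the gas phase. In the order used for the barriers, the first single point has a -50.4 kcal/mol reaction energy in electronic energy between the separate, relaxed molecules of the two sides at B3LYP/6-31G(d)//B3LYP-D3(BJ)/def2-SVP in the gas phase. The second gives a -47.0 kcal/mol reaction energy in electronic energy between the separate, relaxed molecules of the two sides at B3LYP-D3(BJ)/6-31G(d)//B3LYP-D3(BJ)/def2-SVP in the gas phase. The third stands at a -51.1 kcal/mol reaction energy in electronic energy between the separate, relaxed molecules of the two sides at B3LYP-D3(BJ)/def2-TZVP//B3LYP-D3(BJ)/def2-SVP in the gas phase. The fourth yields a -48.9 kcal/mol reaction energy in electronic energy between the separate, relaxed molecules of the two sides at ωB97X-D/def2-SVP//B3LYP-D3(BJ)/def2-SVP in the gas phase. The fifth comes to a -53.4 kcal/mol reaction energy in electronic energy between the separate, relaxed molecules of the two sides at ωB97X-D/6-311+G(d,p)//B3LYP-D3(BJ)/def2-SVP in the gas phase.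

What remains is the shift of the barrier at each single point, taken in that order. To begin, going from B3LYP-D3(BJ)/def2-SVP to B3LYP/6-31G(d)//B3LYP-D3(BJ)/def2-SVP, in electronic energy in the gas phase, lowers the barrier, counted from the reactant at its lowest located minimum, by 5.6 kcal/mol. Next, going from B3LYP-D3(BJ)/def2-SVP to B3LYP-D3(BJ)/6-31G(d)//B3LYP-D3(BJ)/def2-SVP, in electronic energy in the gas phase, lowers the barrier, counted from the reactant at its lowest located minimum, by 5.1 kcal/mol. For the third single point, going from B3LYP-D3(BJ)/def2-SVP to B3LYP-D3(BJ)/def2-TZVP//B3LYP-D3(BJ)/def2-SVP, in electronic energy in the gas phase, lowers the barrier, counted from the reactant at its lowest located minimum, by 6.3 kcal/mol. For the fourth, going from B3LYP-D3(BJ)/def2-SVP to ωB97X-D/def2-SVP//B3LYP-D3(BJ)/def2-SVP, in electronic energy in the gas phase, raises the barrier, counted from the reactant at its lowest located minimum, by 2.2 kcal/mol. Finally, going from B3LYP-D3(BJ)/def2-SVP to ωB97X-D/6-311+G(d,p)//B3LYP-D3(BJ)/def2-SVP, in electronic energy in the gas phase, lowers the barrier, counted from the reactant at its lowest located minimum, by 5.1 kcal/mol.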